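Start with what sits where in `C1CC([C@@H:4]2[O:3][O:6][O:1][CH2:2]2)C1>>[O:1]=[CH2:2].C1CC(/[CH:4]=[O+:3]\[O-:6])C1`: C4 carries a cyclobutyl group and one hydrogen, C2 is a bare methylene end, and each of these two carbons has an oxygen neighbour, O3 on C4 and O1 on C2. As drawn, from left to right, this step is a cycloreversion of a primary ozonide to a carbonyl oxide and a carbonyl compound. The reactant is a five-membered ring: three oxygens in a row, O3, O6 and O1, with C4 and C2 bonded to each other to complete it. C4 is a stereocentre as drawn. Two bonds break: C4-C2 and O6-O1. C4-O3 rises to a double bond, and so does O1-C2. Product one: formaldehyde, made of O1 and C2. Product two: the carbonyl oxide, a chain C4, O3, O6 with the cyclobutyl group on C4, a formal positive charge on O3 and a formal negative charge on O6. The level is B3LYP-D3(BJ)/def2-SVP throughout, and the kind of energy is electronic; barriers are heights above the reactant at its lowest located minimum; nothing was optimised in a solvent model: the gas-phase geometries are kept, and the energy in such a model is computed on them as they are. For this step a barrier of 17.4 kcal/mol in the gas phase stands beside one of 13.8 kcal/mol in a conductor-like polarizable continuum model of acetonitrile; that makes a shift of -3.6 kcal/mol. In the class as counted, 32 steps, the barrier shifts by a median of -3.1 kcal/mol, in eight of ten steps by -3.6 kcal/mol to -2.4 kcal/mol; this step is one of the counted; it lies at the lower edge of that span. With a further step of the class in view, the class's rule gives that step's barrier in the conductor-like model of acetonitrile as the one in the gas phase less 3.1 kcal/mol; the margin on that is 0.7 kcal/mol (so far does the span reach from its median); such a margin leaves the continuum model's own error aside. Carried out on this step, the rule gives 17.4 kcal/mol less 3.1 kcal/mol, that is 14.3 kcal/mol, and the calculation in the conductor-like model of acetonitrile has 13.8 kcal/mol, a distance of 0.5 kcal/mol, inside the margin; without the 3.1 kcal/mol of the rule the gap is 3.6 kcal/mol.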